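I start with the structures: `F/[CH:2]=[CH:4]/[CH:7]=[CH2:3].CCC[CH:9]=[O:1]>>CCC[C@@H:9]1[C@H:2](F)[CH:4]=[CH:7][CH2:3][O:1]1`. Fluorine sits on C2, at one end of the diene. C3, at the other end, is a bare methylene. C9 is the aldehyde carbon and carries the propyl group. O1 is double-bonded to C9. So one new bond joins two substituted carbons, and the other joins a methylene end to oxygen.

As drawn, from left to right, this step is a hetero-Diels-Alder reaction of a diene with a heterodienophile.

I write down the bookkeeping. C2-C9 forms. C3-O1 forms. C4-C7 rises to a double bond. C2-C4, C7-C3 and C9-O1 each drop to a single bond. The transition state is endo, with the propyl group as reference, and the reacting atoms form a ring of six atoms.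

How high should the barrier be? The forecaster reasoned that the carbonyl pi bond was strong, and that nothing on the aldehyde activated it. It thought the fluorine on C2 would do very little for the polarisation. It expected the bond between two substituted carbons to be hard to form. The barrier should stand above that of an all-carbon partner.

What about the energy of the whole step? The forecaster reasoned that two pi bonds were traded for two sigma bonds. It expected the step to release energy, though less than an all-carbon partner would. The fluorine should not change that much.

Now I need real energies. Unless something else is named, barriers are counted from the separated molecules and given in electronic energy, in the gas phase, at ωB97M-V/def2-TZVP//B3LYP-D3(BJ)/def2-SVP. I start from the bare number, and the calculation gives a barrier of 27.4 kcal/mol above the separated molecules, in electronic energy at ωB97M-V/def2-TZVP//B3LYP-D3(BJ)/def2-SVP in the gas phase. The blind forecast of 31.0 kcal/mol for the barrier in electronic energy above the separated molecules at ωB97M-V/def2-TZVP//B3LYP-D3(BJ)/def2-SVP in the gas phase lies 3.6 kcal/mol over the calculated value.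

Next I go through the kinds of energy, one at a time. With zero-point energy included, I write down a barrier of 29.6 kcal/mol above the separated molecules, in electronic energy with zero-point energy at ωB97M-V/def2-TZVP//B3LYP-D3(BJ)/def2-SVP in the gas phase. Enthalpy comes next, and I get a barrier of 28.6 kcal/mol above the separated molecules, in enthalpy at ωB97M-V/def2-TZVP//B3LYP-D3(BJ)/def2-SVP in the gas phase.

The free energy of activation is the free energy of the saddle point minus that of the separated molecules, at a given temperature and standard state. The harmonic treatment brings me to a barrier of 42.8 kcal/mol above the separated molecules, in free energy (harmonic, 1 atm) at ωB97M-V/def2-TZVP//B3LYP-D3(BJ)/def2-SVP in the gas phase. I turn to the low modes and note a barrier of 43.2 kcal/mol above the separated molecules, in free energy (low modes after Grimme, 1 atm) at ωB97M-V/def2-TZVP//B3LYP-D3(BJ)/def2-SVP in the gas phase. Then the standard state: this treatment gives a barrier of 41.3 kcal/mol above the separated molecules, in free energy (low modes after Grimme, 1 M) at ωB97M-V/def2-TZVP//B3LYP-D3(BJ)/def2-SVP in the gas phase. The harmonic modes on that footing give a barrier of 40.9 kcal/mol above the separated molecules, in free energy (harmonic, 1 M) at ωB97M-V/def2-TZVP//B3LYP-D3(BJ)/def2-SVP in the gas phase.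

Now I keep the geometries and change only the method. One set of structures, the saddle point and the minima on both sides as optimised at B3LYP-D3(BJ)/def2-SVP, gives a barrier in electronic energy above the separated molecules in the gas phase of 22.2 kcal/mol at B3LYP-D3(BJ)/def2-SVP, 28.5 kcal/mol at B3LYP/6-31G(d), 23.7 kcal/mol at M06-2X/6-31G(d), 27.6 kcal/mol at ωB97X-D/6-311+G(d,p) and 27.4 kcal/mol at ωB97M-V/def2-TZVP. I set each one against the geometry's own level. I begin with the smallest basis among the B3LYP entries: in electronic energy in the gas phase, the change from B3LYP-D3(BJ)/def2-SVP to B3LYP/6-31G(d)//B3LYP-D3(BJ)/def2-SVP raises the barrier, counted from the separated molecules, by 6.3 kcal/mol (this shift includes the effect of dropping the dispersion correction). Next in line, in electronic energy in the gas phase, the change from B3LYP-D3(BJ)/def2-SVP to M06-2X/6-31G(d)//B3LYP-D3(BJ)/def2-SVP raises the barrier, counted from the separated molecules, by 1.5 kcal/mol. I finish this comparison here: in electronic energy in the gas phase, the change from B3LYP-D3(BJ)/def2-SVP to ωB97X-D/6-311+G(d,p)//B3LYP-D3(BJ)/def2-SVP raises the barrier, counted from the separated molecules, by 5.4 kcal/mol.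

That leaves where the step leads. The path has a reaction energy of -24.9 kcal/mol between the minima at the two ends of the path, in electronic energy at ωB97M-V/def2-TZVP//B3LYP-D3(BJ)/def2-SVP in the gas phase. The geometry's own level has a reaction energy of -22.3 kcal/mol between the minima at the two ends of the path, in electronic energy at B3LYP-D3(BJ)/def2-SVP in the gas phase. The two sides have a reaction energy of -27.1 kcal/mol between the separate, relaxed molecules of the two sides, in electronic energy at ωB97M-V/def2-TZVP//B3LYP-D3(BJ)/def2-SVP in the gas phase. The blind forecast of -20.0 kcal/mol for the reaction energy in electronic energy between the separate, relaxed molecules of the two sides at ωB97M-V/def2-TZVP//B3LYP-D3(BJ)/def2-SVP in the gas phase lies 7.1 kcal/mol over the calculated value.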